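`CC1(C)OC(Cc2c([c:3](sc12)[NH:2][C:4]([C:6](O)(C)C)=[O:5])C(N)=O)(C)C`

On one flank of the moving bond sits the carbonyl, O5 on C4, and behind it C6, a carbon carrying a pair of methyl groups and a hydroxyl. On the other flank sits N2, which holds only H2 and C3, a thiophene carbon. The ring carbon bonded to C3 carries a primary amide, and the sulfur lies on the opposite side of C3. The thiophene is fused to a second ring, made of carbons and an oxygen, and each carbon bonded to that oxygen carries its own pair of methyl groups. Here is the whole molecule: `CC1(C)OC(Cc2c([c:3](sc12)[NH:2][C:4]([C:6](O)(C)C)=[O:5])C(N)=O)(C)C`.

No bond forms or breaks: this is a turn about the carbon-nitrogen bond of an N-aryl amide. Picture the thiophene with its amide and fused ring as the heavy end, and the hydroxyl-bearing carbon as the other end, with C4-N2 as the hinge between them. Energies and structures were computed with OrbMol v2, a neural network potential. The drawing leaves several things open. Which atom faces O5 at each end of the turn? Where do C3 and H2 go at the top? Does the hinge stretch, and does N2 keep its shape? Does the thiophene stay still while this happens? What does the trip cost in each direction?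

At the outset C3 stands on the side of O5, and at the finish H2 does. The dihedral angle O5-C4-N2-C3 goes from about 0° at the outset to -79° at the top and to about 175° at the finish. The torsion angle O5-C4-N2-H2 reads 55° at the top, against about 180° at the outset and about 10° at the finish. At the top C3 and H2 straddle the carbonyl plane and lean toward O5. C4-N2 passes from 1.36 Å at the outset to 1.43 Å at the top and to 1.37 Å at the finish. At the outset C4-O5 is 1.22 Å, at the top 1.20 Å, at the finish 1.22 Å. C4-C6 runs from 1.53 Å at the outset to 1.52 Å at the top and to 1.54 Å at the finish. At the top the sum of the three bond angles at N2 comes to about 345°; it is 360° at the outset and 358° at the finish. Only one of the two paths over the top was followed. A turn about C3-N2 comes with the motion.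

OrbMol v2 approximates ωB97M-V/def2-TZVPD. Now for the energies. Barriers count from the first minimum, in gas-phase electronic energy. The path from the outset crosses a 19.6 kcal/mol barrier. The path was traced from a single initial conformer. The end lies 12.7 kcal/mol above the start. From the finish, the molecule faces a barrier of 6.9 kcal/mol for the way back.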